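How far along its path does the saddle point of `C[Se@@:6](=[O:3])[CH2:1][CH2:8]C(F)(F)C(F)(F)F>>C[Se:6][OH:3].FC(F)(F)C(F)(F)[CH:8]=[CH2:1]` lie, and where does that place this step among others of its class?

Let us start with the bonds. H8-O3 forms, and it is the one new bond of the step. H8-C8 breaks, and C1-Se6 breaks. C8-C1 rises to a double bond, and Se6-O3 drops to a single bond. As drawn, from left to right, this step is a selenoxide syn elimination.

Now take the molecules one at a time. On the left stands a single molecule, on the right two. The reactant, `C[Se@@:6](=[O:3])[CH2:1][CH2:8]C(F)(F)C(F)(F)F`, is built around Se6. Three groups are attached to that atom as drawn: a methyl group, the doubly bonded oxygen O3, and a carbon chain that starts at C1. The drawing also gives Se6 a defined configuration. C1 is a methylene carbon, bound to Se6 and to C8. C8 is a second methylene carbon, and H8 is one of its two hydrogens. C8 also bears a pentafluoroethyl group: the carbon bound to C8 carries two fluorine atoms, and that carbon in turn carries a trifluoromethyl group. C1 and C8 have no fluorine of their own. The two fluorine atoms next to the reacting atoms stand on the carbon bound to C8. O3 carries no hydrogen in the reactant.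

H8 passes from C8 to O3. The atoms involved are O3, Se6, C1, C8 and H8, and at the saddle point these reacting atoms form a ring of five atoms.

One product, `C[Se:6][OH:3]`, contains Se6 with its methyl group and O3, and O3 now bears the former H8. The other product, `[CH2:1]=[CH:8]C(F)(F)C(F)(F)F`, is an alkene. C1 is its terminal methylene carbon, and C8 has one hydrogen left and still holds the pentafluoroethyl group. All five bond changes listed at the start belong to this one step. The pentafluoroethyl group stays intact on C8, and the methyl group stays intact on Se6.

A bond's progress is the share made of its change in Wiberg bond order from end to end of the path; the energies, electronic, in the gas phase, at B3LYP-D3(BJ)/def2-SVP, count from the minimum at the reactant end of the path. This step's barrier is 16.9 kcal/mol and its reaction energy -1.1 kcal/mol. The saddle point has H8-O3 at 1.23 Å (bond order 0.45), H8-C8 at 1.38 Å (bond order 0.43) and C1-Se6 at 2.38 Å (bond order 0.54). At the saddle point the three forming and breaking bonds have come 47% of their way on the mean; its class, 35 steps computed alike, has a median of 46%, with eight of ten from 44% to 48%: this step lies at the upper edge of that span, within a point of its end. Cut in two at their median reaction energy, -6.7 kcal/mol, these steps stand so: the more downhill half has its saddle points at a median of 46%, the other half at 47%: within a point of each other: in this class the two halves do not part; this step is of the less downhill half. Its class beside two others computed alike, in the order of their median reaction energies; each gives that median and the median of how far the bonds have come at the saddle points: 258 steps of the kind a 1,3-dipolar cycloaddition of an azomethine ylide to an alkene: -43.0 kcal/mol, 27%; this step's own class, 35 steps: -6.7 kcal/mol, 46%; 97 steps of the kind a [1,5]-sigmatropic shift of an acyl group around a cyclopentadiene ring: -1.7 kcal/mol, 50%. Eight of ten or more of the steps of this step's class keep within 2 points of its median; allow for as much on a next step of the class.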